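The two reactants are `C[O:3][CH3:9]`, an ether whose oxygen O3 carries two methyl groups, and `[O:4]=[NH:7]`, in which N7 bears one hydrogen and is drawn with a double bond to O4. The product `C[O:3][NH:7][O:4][CH3:9]` is one molecule. Setting the drawings side by side gives the bookkeeping. N7-O3 forms, C9-O4 forms, and C9-O3 breaks, while N7-O4 drops to a single bond. The methyl carbon C9 is bonded to the ether oxygen in the reactant and to the former nitroxyl oxygen in the product. The second methyl group stays on O3 throughout. The four reacting atoms O3, N7, O4 and C9 make up a four-membered ring at the saddle point. C9 carries only hydrogens besides its oxygen, and no atom bears a formal charge in either drawing.

A forecast made from the structures alone is worth retelling before any number. The forecaster reasoned that a methyl group handed between two oxygens inside so small a ring could not be approached from the back in a linear fashion. It thought that this squeezed angle at carbon should make the barrier high. The forecaster argued that a plain methyl has nothing to support cationic character, and that the uncharged oxygens would offer no ionic help. The forecaster pictured the bonding of O3 to N7 as building oxonium character on O3, which it thought would weaken C9-O3 before O4 took up the methyl group. It therefore expected the old carbon-oxygen bond to be further along than the new one at the saddle point, and it expected the new contact to be the slightly longer of the two.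

What does the geometry of the saddle point look like? For the bond between the two partners the calculation gives an N7-O3 distance of 1.63 Å at the transition state. For the two contacts of the methyl carbon it finds that C9-O4 at the transition state, 2.15 Å, is longer than C9-O3, 2.10 Å. On the forming contact: the blind forecast of 2.12 Å for C9-O4 at the transition state is 0.03 Å shorter than the calculated value and counts as a hit. On the breaking contact: the forecast of 2.05 Å for C9-O3 is 0.05 Å shorter than the calculated value and counts as a hit.

Distances alone do not tell how far a bond has changed, and a second measure is needed; by bond order is meant the Wiberg bond order in the IAO basis, by charge the IAO charge, at B3LYP-D3(BJ)/def2-SVP on the data set's geometries. By this measure the calculation gives N7-O3 with a bond order of 0.70 at the transition state and N7-O4 with a bond order of 1.28. Expressed as shares of the change between the reactant and product pictures, N7-O3 stands at 70% of its change in bond order, and C9-O4 stands at 44% of its change in bond order. For the two forming bonds the comparison is clear: at the transition state, C9-O4 is less advanced than N7-O3. For the breaking bond, C9-O3 stands at 59% of its change in bond order at the transition state. On the two bonds at the methyl carbon: the blind forecast that C9-O3 would be further along than C9-O4 at the transition state has the numbers leaning in its favour: they put C9-O3 ahead, though not by enough on every measure for a firm call. As to the position of the saddle point between the two sides, the transition state is central, and the calculation assigns a synchronicity of 0.88 at the transition state.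

How high does this four-membered arrangement lie? A convention comes first: what follows is electronic energy at B3LYP-D3/TZVP in the gas phase wherever nothing else is named, with each barrier counted from the separate reactants, each as the data set optimised it on its own. Bond orders and charges are ours, at B3LYP-D3(BJ)/def2-SVP on the geometries of the RGD1 data set; the energies are that set's own, at B3LYP-D3/TZVP; the set assigned the saddle point to this reaction with a trained classifier, and it reports no path followed from it at a DFT level. The calculation gives a barrier of 74.0 kcal/mol in electronic energy at B3LYP-D3/TZVP in the gas phase (above the separate reactants, each as the data set optimised it on its own). On the height: the blind forecast of 52.0 kcal/mol for the barrier in electronic energy at B3LYP-D3/TZVP in the gas phase (above the separate reactants, each as the data set optimised it on its own) lies 22.0 kcal/mol under the calculated value. The two sides are compared by a -2.0 kcal/mol reaction energy in electronic energy at B3LYP-D3/TZVP in the gas phase (between the molecules of the two sides, each as the data set optimised it on its own). For the back reaction the calculation gives a reverse barrier in electronic energy at B3LYP-D3/TZVP in the gas phase (above the product as the data set optimised it on its own) that comes to 76.0 kcal/mol.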